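`COC(=O)[C:8](C#N)=[N+:5]=[N-:9].NC(=O)[CH:4]=[CH2:3]`

Two bonds have to be made: C8-C4 forms between the diazo carbon and the substituted alkene carbon, and N9-C3 forms between the terminal nitrogen and the methylene end. No bond is broken outright. In the drawn structures C8-N5 drops to a single bond and C4-C3 drops to a single bond, while N5 and N9 stay joined and end as the azo unit of the product.

The partners are `COC(=O)[C:8](C#N)=[N+:5]=[N-:9]`, in which C8 carries a methyl ester group and a cyano group beside the diazo unit, and `NC(=O)[CH:4]=[CH2:3]`, in which C4 bears the primary amide group and C3 is an unsubstituted methylene end. The three atoms C8, N5 and N9 meet the two alkene carbons, and the reacting atoms form a ring of five atoms at the saddle point. The product `COC(=O)[C@:8]1(C#N)[N:5]=[N:9][CH2:3][C@@H:4]1C(N)=O` is a cyclic azo compound. In it C8 has become a quaternary stereocentre, and its neighbour C4 is a stereocentre as well.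

The drawn structures give the connectivity and say nothing about energy. How high does the saddle point lie above the two free molecules? How does the answer depend on the level at which the energy is evaluated? The saddle point and the minima on both sides were optimised at a single level, and every other level enters as a single point on those structures. As to the convention, barriers are counted from the separated molecules; unless something else is named they are given in electronic energy, in the gas phase, at B3LYP-D3(BJ)/def2-SVP.

At the geometry's own level the calculation finds a barrier of 10.0 kcal/mol in electronic energy above the separated molecules at B3LYP-D3(BJ)/def2-SVP in the gas phase. The ring closure comes with a reaction energy of -23.9 kcal/mol in electronic energy between the separate, relaxed molecules of the two sides at B3LYP-D3(BJ)/def2-SVP in the gas phase.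

The next level in the series yields a barrier of 13.4 kcal/mol in electronic energy above the separated molecules at PBE0-D3(BJ)/def2-TZVP//B3LYP-D3(BJ)/def2-SVP in the gas phase. Set against the geometry's own level, in electronic energy in the gas phase, the change from B3LYP-D3(BJ)/def2-SVP to PBE0-D3(BJ)/def2-TZVP//B3LYP-D3(BJ)/def2-SVP raises the barrier, counted from the separated molecules, by 3.4 kcal/mol. The product side is placed by a reaction energy of -27.3 kcal/mol in electronic energy between the separate, relaxed molecules of the two sides at PBE0-D3(BJ)/def2-TZVP//B3LYP-D3(BJ)/def2-SVP in the gas phase.

The third level assigns the step a barrier of 16.7 kcal/mol in electronic energy above the separated molecules at ωB97M-V/def2-TZVP//B3LYP-D3(BJ)/def2-SVP in the gas phase. For the two sides of the step it has a reaction energy of -28.6 kcal/mol in electronic energy between the separate, relaxed molecules of the two sides at ωB97M-V/def2-TZVP//B3LYP-D3(BJ)/def2-SVP in the gas phase. Against the geometry's own level once again, in electronic energy in the gas phase, the change from B3LYP-D3(BJ)/def2-SVP to ωB97M-V/def2-TZVP//B3LYP-D3(BJ)/def2-SVP raises the barrier, counted from the separated molecules, by 6.7 kcal/mol.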